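Start with what stays the same on both sides of the step: every atom keeps its bonded partners, and the drawing of the start serves for the end as well. Here is your molecule: `[C:4](=[O:7])([N:1]1[CH2:3][CH2:8][CH:6]([CH2:5]NC(=O)OC(C)(C)C)[CH2:2][CH2:9]1)[C@H]1N(C(CC1)=O)Cc1c(cccc1Cl)Cl`. No bond forms or breaks: this is a piperidine ring leaving its chair. Read the moving ring around from C2 through C9, N1, C3 and C8 to C6, and note that N1 carries the carbonyl carbon C4 with its oxygen O7, while the carbamate arm begins at C5. C5 on C6 is equatorial in the starting chair. Behind structures and energies stands OrbMol v2 (a neural network potential).

The forecaster began at N1, judging the acylated nitrogen to be almost flat and conjugated with the carbonyl C4-O7. That flattened corner seemed to remove some of the torsional strain on the way through a half-chair-like transition state, and the forecaster placed the barrier a little below that of a plain cyclohexane ring, though not by much, as C2, C9, C3 and C8 still had to eclipse. Strain between the amide plane and the equatorial hydrogens on C3 and C9 was judged to change only a little during the motion. The long, flexible arm was thought able to take a pseudo-equatorial place in a twist-boat, adding little penalty as long as the path avoided a flagpole position. A large new hydrogen bond from the carbamate to O7 or the lactam carbonyl was considered and set aside, and the dichlorobenzyl lactam was treated as a remote spectator. The forecaster therefore put the end form a little under its cyclohexane counterpart and the barrier well above that end form.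

What happens to the ring? The ring begins as a chair and ends as a boat-like form. The potential was built to copy ωB97M-V with def2-TZVPD. In the chair the ring's puckering amplitude is 0.56 Å, at the transition state 0.60 Å, in the boat-like form 0.76 Å. The total of the bond angles around N1 is about 360° in the chair, 360° in the transition state and about 360° in the boat-like form. The twist about N1-C4 (zero when flat) is about 5° in the transition structure. Barriers start from the starting form, in gas-phase electronic energy. The path crosses a saddle point 5.9 kcal/mol above the start. One starting conformer stands behind the barrier. The second minimum sits 2.8 kcal/mol above the first. The boat-like form then faces a barrier of 3.1 kcal/mol for the way back.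

How did the forecast fare? For the barrier the guess stood at 10.0 kcal/mol, 4.1 kcal/mol too high. On the end minus the start the forecaster named 5.0 kcal/mol, which is 2.2 kcal/mol too high. Other ways out of this chair, and the other chair, were not computed.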